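Bonds to account for in `C[CH:4](O)O.N[CH:9]=[O:7]>>C[C:4](O)(O)[C@@H:9](N)[OH:7]`: C4-C9 and H4-O7 have to be made, C4-H4 has to be broken. Its class: steps of two public data sets, computed anew, in which bonds between the same elements form, break and change their order in the same pattern.

Note to self, start with who is who. The molecule `C[CH:4](O)O` is a two-carbon diol, and all the action on it is at C4. As drawn, C4 carries a methyl group, two hydroxyl groups and H4, four single bonds in all. The partner `N[CH:9]=[O:7]` is formamide. Its C9 is the carbonyl carbon: it holds an amino group and one hydrogen, and it has a double bond to O7. O7 has no other bond and carries no hydrogen as drawn. Neither molecule carries a formal charge, and both come in whole: every atom of the two ends up in one product.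

Now the changes, bond by bond. C4-H4 breaks, and H4 ends up on O7, where H4-O7 forms. C4 takes up C9 in the place that H4 held, so C4-C9 forms. C9-O7 drops to a single bond. That makes two bonds formed and one broken, plus the one carbon-oxygen bond that changes its order. At the saddle point the reacting atoms form a ring of four atoms: C4, H4, O7 and C9.

What is new in `C[C:4](O)(O)[C@@H:9](N)[OH:7]` is a carbon-carbon link and a hydroxyl group. C4 now bears C9 in place of its hydrogen, and C9, drawn with a defined configuration, bears that new hydroxyl group beside its amino group and its hydrogen.

Gas phase, electronic energies, barriers from the separated molecules; the geometries come from B3LYP-D3(BJ)/def2-SVP.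

This step's barrier reads 77.2 kcal/mol at M06-2X/def2-TZVP and 78.1 kcal/mol at ωB97M-V/def2-TZVP, a move by +0.9 kcal/mol.

Over 89 steps of the class, computed alike, that change has a median of +0.6 kcal/mol; its middle eight tenths run from -0.9 kcal/mol to +1.2 kcal/mol: this step lies inside that span.

A next step of this class computed alike: its barrier at M06-2X/def2-TZVP plus the class's median, give or take 1.5 kcal/mol, is what to expect at ωB97M-V/def2-TZVP: it held in eight of ten or more of these steps.

For this step too the sum came within the allowance: 77.8 kcal/mol, 0.3 kcal/mol from its barrier at ωB97M-V/def2-TZVP; with nothing added the two barriers lie 0.9 kcal/mol apart; this step is one of the 89 steps counted.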